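`CCC[S@@:7](=[O:5])[S:6][CH3:9]`

What does this step do to its atoms, and what barrier belongs to it?

Start with what sits at the reacting atoms: S7 carries a propyl group, the doubly bonded oxygen O5 and the sulfur S6, and S6 carries a methyl group, whose carbon C9 holds H9 among its three hydrogens. The reaction as drawn is `CCC[S@@:7](=[O:5])[S:6][CH3:9]>>CCC[S:7][OH:5].[S:6]=[CH2:9]`. As drawn, from left to right, this step is a syn elimination of a thiosulfinate over five centres, giving a thiocarbonyl compound and a sulfenic acid. The H9-C9 bond breaks and a new H9-O5 bond forms, and the S6-S7 bond breaks. C9-S6 rises to a double bond, and S7-O5 drops to a single bond. At the saddle point the reacting atoms O5, S7, S6, C9 and H9 form a ring of five atoms. The new molecules are `[CH2:9]=[S:6]`, where C9 now bears two hydrogens, and `CCC[S:7][OH:5]`, where O5 now bears the former H9.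

Electronic energies in the gas phase, barriers from the reactant at its lowest located minimum; both levels on geometries from B3LYP-D3(BJ)/def2-SVP. This step's barrier reads 17.1 kcal/mol at B3LYP/def2-SVP and 17.7 kcal/mol at B3LYP-D3(BJ)/def2-SVP, a move by +0.6 kcal/mol. The median move among 96 steps of its class computed alike is +0.7 kcal/mol; eight of ten are found in the span from +0.1 kcal/mol to +1.9 kcal/mol: this step lies inside that span. The steps scatter around the class's median move, +0.7 kcal/mol, by more than its size, so mind the allowance first; for a next step of this class computed alike, add the class's median to its barrier at B3LYP/def2-SVP and allow 1.2 kcal/mol either way for the barrier at B3LYP-D3(BJ)/def2-SVP: no fewer than eight of ten counted steps lay within the allowance. Taken as it is, this step's barrier at B3LYP/def2-SVP misses the one at B3LYP-D3(BJ)/def2-SVP by 0.6 kcal/mol; the sum comes to 17.8 kcal/mol with the median, 0.1 kcal/mol away: within the allowance. This step belongs to the 96 steps counted. A basis as small as def2-SVP describes oxidised sulfur poorly. This step's barrier is better taken from ωB97M-V/def2-TZVP, which on the same geometries gives 27.8 kcal/mol.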